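Read from the drawing, the case is `C[N+:8](=[CH2:4])[N-:7]C(=O)C(F)(F)F.CO[CH:2]=[CH2:5]>>CO[C@H:2]1[N:7](C(=O)C(F)(F)F)[N:8](C)[CH2:4][CH2:5]1`. In the left-hand partner, N8 is drawn with a plus sign and carries a methyl group and a double bond to the methylene carbon C4. Its neighbour N7 is drawn with a minus sign and carries the trifluoroacetyl group. In the alkene, C2 bears the methoxy group, and C5 is the plain methylene end. As drawn, from left to right, this step is a 1,3-dipolar cycloaddition of an azomethine imine to an alkene. Two bonds form, C4-C5 and N7-C2: the two methylene carbons meet, and the nitrogen bearing the trifluoroacetyl group meets the carbon bearing the methoxy group. C4-N8 drops to a single bond, and C5-C2 drops to a single bond. The product as drawn holds a five-membered ring. In that product N8 keeps its methyl group, N7 keeps its trifluoroacetyl group, and C2 keeps its methoxy group and is drawn with a defined configuration. The transition state followed in the calculation is the endo one, with methoxy as the reference group.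

In what follows, unless something else is named, barriers are counted from the complex of the two partners and given in electronic energy, in the gas phase, at B3LYP-D3(BJ)/def2-SVP. For the bonds, bond orders are Wiberg bond orders in the IAO basis.

The pairs to watch along the path are C4 with C5 and N7 with C2. The point at 2% of the stretch of the path in which the bonds change has an electronic energy at B3LYP-D3(BJ)/def2-SVP in the gas phase of 2.5 kcal/mol above the complex of the two partners, with 2.62 Å for C4-C5 (bond order 0.10), 2.90 Å for N7-C2 (0.03).

Where does the transition state lie on this path? The transition state lies at 33% of the stretch of the path in which the bonds change. The calculation puts this saddle point at the top of a 7.8 kcal/mol barrier at B3LYP-D3(BJ)/def2-SVP in the gas phase, in electronic energy, above the complex of the two partners, with an 11.6 kcal/mol barrier at ωB97M-V/def2-TZVP//B3LYP-D3(BJ)/def2-SVP in the gas phase, in electronic energy, above the complex of the two partners beside it.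

How far have the two forming bonds come at that saddle point? At the transition state the two forming bonds stand, on average, at 31% of their change in bond order; under 40% counts as early and over 60% as late, so it is early; the per cent of the stretch measures something else, the place on the way. Which of them has come further there? At the transition state, C4-C5 is further along than N7-C2. And over the whole stretch, do C4-C5 and N7-C2 change together or one after the other? Along the path C4-C5 changes before N7-C2. Where does each bond stand at the midpoint of its own change? C4-C5 reaches half of its change at 34% of the stretch of the path in which the bonds change, and N7-C2 reaches half of its change at 72% of that stretch. The path runs in one stage.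

The two new bonds, C4-C5 and N7-C2, are again the ones to read. The point at 99% of the stretch of the path in which the bonds change has an electronic energy at B3LYP-D3(BJ)/def2-SVP in the gas phase of 21.2 kcal/mol below the complex of the two partners, with 1.55 Å for C4-C5 (bond order 0.99), 1.57 Å for N7-C2 (0.86). At 99% of that stretch the path is not yet at its end: the energy there lies 12.6 kcal/mol above the minimum at the product end of the path. The calculation gives a reaction energy of -33.8 kcal/mol at B3LYP-D3(BJ)/def2-SVP in the gas phase, in electronic energy, between the minima at the two ends of the path.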